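`c1ccc(CN2CCC([C:2]([NH:5][c:3]3scc[n:1]3)=[O:6])CC2)cc1`

Around the bond we care about, C2 carries the carbonyl oxygen O6 and a piperidine ring, while N5 carries a single hydrogen H5 and a thiazole ring, attached through C3. That ring places its nitrogen N1 and its sulfur on either hand of C3. A benzyl group sits on the piperidine nitrogen, at the far end of the ring from C2, and we leave it out of today's board.

Here is the whole molecule: `c1ccc(CN2CCC([C:2]([NH:5][c:3]3scc[n:1]3)=[O:6])CC2)cc1`.

The motion is a turn around the bond from carbon to nitrogen in an N-aryl amide.

Our eye follows C2-N5 alone, and the start and the end share the same drawing.

Behind both energies and geometries stands OrbMol v2 (a neural network potential).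

The drawing leaves several questions open. Which group faces O6 at each end of the turn? How far does C2-N5 stretch at the top? Does N5 stay flat or pucker on the way over? Does the thiazole ring stay in line with the amide or swing about N5-C3? What does the top cost, and how far apart do the two ends sit?

We begin with who faces whom. C3 and H5 trade places: C3 is on the side of O6 in the form it leaves, H5 in the form it reaches. We put angles on that swap. The torsion angle O6-C2-N5-H5 is about 175° in the form it leaves, 66° at the transition state and about 10° in the form it reaches. In the form it leaves the torsion O6-C2-N5-C3 is about 5°, at the saddle point -66°, in the form it reaches about -165°. The top of the turn has its own arrangement. At the saddle point C3 and H5 straddle the carbonyl plane and lean toward O6.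

Next we read the amide's own bonds. At the transition state C2-N5 stands at 1.46 Å; it is 1.37 Å in the form it leaves and 1.39 Å in the form it reaches. C2-O6 moves from 1.22 Å through 1.20 Å in the transition state to 1.21 Å. Then we come to the nitrogen and its ring. In the form it leaves the sum of the three bond angles at N5 is 359°, at the transition state about 340°, in the form it reaches 360°. The twist about N5-C3 (zero when flat) goes from about 5° in the form it leaves to about 30° at the saddle and to about 25° in the form it reaches.

The potential stands in for ωB97M-V with def2-TZVPD.

We now leave shape and write the energies beside the three points.

The scale is gas-phase electronic energy, from the starting minimum.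

The path crosses a saddle point 16.9 kcal/mol above the start.

One initial conformer lies behind the barrier.

Counted from the start, the final form is 8.3 kcal/mol higher. The board then carries a return barrier of 8.6 kcal/mol.

Only one of the two paths over the top was computed.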